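`C[C:6](C)=[C:1]=O.C[C:7]#[C:4]C#N>>C[C:6]1(C)[C:1](=O)[C:4](C#N)=[C:7]1C`

`C[C:6](C)=[C:1]=O.C[C:7]#[C:4]c1ccco1>>C[C:6]1(C)[C:1](=O)[C:4](c2ccco2)=[C:7]1C`

Taken from left to right as drawn, the one reaction is a [2+2] cycloaddition of a ketene with an alkyne to a cyclobutenone and so is the other.

Same in the cyano member and the 2-furyl member: the left-hand side pairs one ketene, with two methyl groups on C6 and the oxygen on C1, with an alkyne whose triple bond runs between C7 and C4, and C7 carries a methyl group. The right-hand side of each is one molecule, a cyclobutenone with a four-membered ring. Going round that ring: C6, C1, C4, C7, back to C6. Two bonds are new on the right: C6-C7 forms, joining the two methyl-bearing carbons, and C1-C4 forms, joining the oxygen-bearing carbon to the group-bearing alkyne carbon. C6-C1 drops to a single bond. C4-C7, triple on the left, is a double bond on the right. The one changed group is the one on C4: a cyano group in the cyano member, bonded through its carbon, and a 2-furyl group in the 2-furyl member, bonded through the furan carbon next to the furan oxygen. On both sides the group sits directly on C4, an atom whose bonds change. On the right, that puts it on the ring carbon between C1 and C7.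

For both members the reaction energy is taken between the separate, relaxed molecules of the two sides, right-hand side less left-hand side; a difference of 1.0 kcal/mol or less is too close to call; above that, the lower reaction energy is the more negative or less positive one; the same structures, those optimised at B3LYP-D3(BJ)/def2-SVP, are used at both levels; what is compared throughout is the electronic reaction energy in the gas phase.

The cyano member has a reaction energy of -40.0 kcal/mol at M06-2X/def2-TZVP, the 2-furyl member one of -43.0 kcal/mol: a difference of 3.0 kcal/mol, and the 2-furyl member lies lower.

The reaction energies at ωB97M-V/def2-TZVP are -45.0 kcal/mol (the cyano member) and -47.8 kcal/mol (the 2-furyl member), so that the 2-furyl member lies 2.8 kcal/mol lower.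

The difference, the 2-furyl member's reaction energy less the cyano member's, is itself a reaction energy: that of a formal exchange, the 2-furyl member's reaction run forwards and the cyano member's run backwards.

Between M06-2X/def2-TZVP and ωB97M-V/def2-TZVP the shifts in reaction energy are -5.0 kcal/mol for the cyano member, -4.8 kcal/mol for the 2-furyl member: the difference goes from -3.0 kcal/mol to -2.8 kcal/mol, a change of 0.2 kcal/mol.

Within the class (63 counted pairs from 55 reactions), signs aside, the median is 3.7 kcal/mol for a reaction energy's shift and 0.3 kcal/mol for a difference's change, and 0.6 kcal/mol bounds the change in eight pairs out of ten; 58 pairs can be ranked at M06-2X/def2-TZVP, and at ωB97M-V/def2-TZVP the ranking is unchanged in 55, reversed in none and lost, as too close, in 3; this pair was itself counted.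

Looking ahead to the next pair of this class, take the difference at ωB97M-V/def2-TZVP to be its value at M06-2X/def2-TZVP: within 0.6 kcal/mol of that value eight times out of ten; in 55 of the 58 ranked pairs the lower member stays the same; for a single reaction energy the median shift is 3.7 kcal/mol, two times the difference's 0.3 kcal/mol or more; agreement between the two settings is counted; the accuracy of either level is a separate matter.

This pair's own difference changes by 0.2 kcal/mol between the two settings, within the rule's 0.6 kcal/mol; the ranking is the same both times: the 2-furyl member lies lower at M06-2X/def2-TZVP and at ωB97M-V/def2-TZVP.

How often such an estimate holds was counted on some computed cases of the class; for further cases it may hold less often.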